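How far along its path does the saddle point of the step `O=[C:4]=[CH2:5].O=[C:1]=[CH2:7]>>O=[C:4]1[CH2:5][C:1](=O)[CH2:7]1` lie, how does that go with the reaction energy, and where does this step stand among the steps of its class?

Two bonds have to be made, C5-C1 and C4-C7. C5-C4 drops to a single bond, and C7-C1 drops to a single bond. No bond has to break outright, and no hydrogen moves. As drawn, from left to right, this step is a [2+2] cycloaddition of two ketenes to a cyclobutane-1,3-dione.

The two reactants are the same species, so only the labels tell them apart. One molecule, `O=[C:4]=[CH2:5]`, holds C4 and C5; the other, `O=[C:1]=[CH2:7]`, holds C1 and C7. Each is a chain of three heavy atoms: an oxygen, double-bonded to a carbonyl carbon, which is double-bonded in turn to a methylene carbon. C4 and C1 are the carbonyl carbons, and each bears its oxygen and its methylene neighbour. C5 and C7 are the methylene ends, and each bears two hydrogens. These oxygens and hydrogens are all that the four labelled carbons carry: the step has no alkyl group, no halogen and no further substituent on any of them.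

The new bonds run crosswise between the two molecules. C5-C1 joins the methylene end of one molecule to the carbonyl carbon of the other, and C4-C7 joins the remaining carbonyl carbon to the remaining methylene end. Each new bond therefore links a methylene carbon to a carbonyl carbon.

The product, `O=[C:4]1[CH2:5][C:1](=O)[CH2:7]1`, is a ring of four carbon atoms. Going round it, one meets C4, C5, C1, C7 and then C4 again, so carbonyl carbons and methylene carbons alternate. Each methylene carbon now stands between two carbonyl carbons: C5 between C4 and C1, C7 between C1 and C4. Both carbon-oxygen double bonds are drawn the same on either side of the arrow, pointing out of the ring from opposite corners. The atom count is four carbons, four hydrogens and two oxygens on both sides.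

How far have C5-C1 and C4-C7 come at the saddle point?

A bond's progress is the share made of its change in Wiberg bond order from end to end of the path; the energies, electronic, in the gas phase, at B3LYP-D3(BJ)/def2-SVP, count from the complex of the two partners. The barrier comes to 21.9 kcal/mol, the reaction energy to -21.2 kcal/mol. At the saddle point C5-C1 measures 1.74 Å (bond order 0.63) and C4-C7 measures 2.57 Å (bond order 0.20). On the mean the two forming bonds have come 44% of their way at the saddle point; the 68 steps of its class computed alike show a median of 39%, eight of ten between 29% and 47%: this step lies inside that span. Cut in two at their median reaction energy, -27.8 kcal/mol, these steps part so: the more downhill half has its saddle points at a median of 33%, the other half at 43%: in this class the bonds have come less far at the saddle points of the more downhill steps; this step is of the less downhill half. Beside two other classes computed alike, from the most downhill on, each with its median reaction energy and the median of how far the bonds have come at its saddle points: a 1,3-dipolar cycloaddition of an azide to an alkyne, 145 steps: -66.6 kcal/mol, 22%; this step's class, 68 steps: -27.8 kcal/mol, 39%; a Diels-Alder reaction of an azine with an alkene, 210 steps: -7.0 kcal/mol, 42%. In 99 of every 100 steps of this step's class the bond that stands in C5-C1's place is further along at the saddle point than the one in C4-C7's, in 1 the other way round; in 0 the two are level or no call can be made; in this step C5-C1 is the further along. At the more reliable ωB97M-V/def2-TZVP the median reaction energy for the Diels-Alder reaction of an azine with an alkene would be about -13 kcal/mol in place of -7.0 kcal/mol.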